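`C[C@]1(C2CC2)C[C@@H:9]2[N:8]=[N:2][C@H:5]1[CH:7]=[N:4]2`

You have bonds to break and bonds to make here, and C5-N2 and N8-C9 are the place to look: `C[C@]1(C2CC2)C[C@@H:9]2[N:8]=[N:2][C@H:5]1[CH:7]=[N:4]2>>C[C@]1(C2CC2)C[CH:9]=[N:4][CH:7]=[CH:5]1.[N:2]#[N:8]`. As drawn, from left to right, this step is a retro-Diels-Alder loss of dinitrogen from the bicyclic adduct of an azine and an alkene. What does the reactant look like? Its two bridgeheads are C5 and C9, each bearing one hydrogen, and three bridges of two atoms each run between them. One bridge is the pair N2 and N8, joined by a double bond, with N2 on C5 and N8 on C9. Another is the pair C7 and N4, also joined by a double bond, with C7 on C5 and N4 on C9; C7 bears one hydrogen. The remaining bridge has two carbons: a methylene group on C9, and on C5 a quaternary carbon bearing a methyl group and a cyclopropyl group. Every atom is neutral as drawn, on both sides of the arrow.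

What has to go? C5-N2 breaks, and N8-C9 breaks. What is made, then? No bond forms between atoms that stood apart in the reactant; the new bonding lies between atoms already joined. N2-N8 rises to a triple bond, and that pair leaves as `N#N`. C5-C7 rises to a double bond, C9-N4 rises to a double bond, and N4-C7 drops to a single bond. The methylene group, the quaternary carbon and its methyl and cyclopropyl groups keep all their bonds. The new molecule `C[C@@]1(C2CC2)[CH:5]=[CH:7][N:4]=[CH:9]C1` has a monocyclic core, a six-membered ring with one nitrogen in it. Its two double bonds stand on either side of N4-C7, and C5, C7 and C9 each bear one hydrogen.

Both barriers count from the reactant at its lowest located minimum, at B3LYP-D3(BJ)/def2-SVP, with geometries and harmonic frequencies of that level, as an ideal gas at 298.15 K and 1 atm; in this class one molecule passes through the saddle point. The Gibbs free energy of activation is the electronic barrier plus the changes in zero-point energy and thermal enthalpy, plus the entropy term, which is minus the temperature times the change in entropy. This reaction's barrier: 9.4 kcal/mol in electronic energy, 6.8 kcal/mol in free energy; the correction is -2.6 kcal/mol. The entropy term alone comes to -0.8 kcal/mol: a single molecule keeps its translation and nearly all its rotation on the way to the saddle point. Over 214 counted reactions of the class: a median of -2.2 kcal/mol, -2.4 kcal/mol to -1.9 kcal/mol for four in five; here it lies under that range. Among these reactions a correction of -2.2 kcal/mol brought the electronic barrier to the one in free energy, within a margin of 0.3 kcal/mol, in at least four cases in five. What the median correction gives here, 7.2 kcal/mol, misses the computed 6.8 kcal/mol by 0.4 kcal/mol: outside the margin.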